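A: How high is the barrier for this turn?

B: Begin with the drawing: `O=C(Nc1[c:7]([C:5]#N)[c:9](-[c:2]2[cH:6]ccc[c:10]2[Cl:4])[cH:1]cc1)c1nc2CCNCc2s1`

A: What gave the numbers?

B: OrbMol v2 (a neural network potential) supplied the structures and energies.

A: And what moves in this molecule?

B: The bond C9-C2 turns, joining a benzene ring to a chlorine-bearing benzene ring. The first ring also carries an amide nitrogen, and the amide leads to a thiazole fused to a ring that holds a secondary amine. No bond forms or breaks: this is a biaryl-type turn through the plane.

A: What sits beside that bond?

B: Next to the axis, C1 bears a hydrogen, C7 bears a cyano group, C6 bears a hydrogen and C10 bears a chlorine.

A: The forecaster worked from the drawing and the motion alone. The forecaster reasoned that each ring carried one large group beside the moving bond, and that the named passage was the easier one, since cyano met H6 and chlorine met H1 rather than each other. At the start, the rings were pictured far from coplanar, with little conjugation worth keeping and the cyano and chlorine avoiding one another. Chlorine pressing on H1 was judged the main cost, its bond being long, while the slim, linear cyano group against H6 seemed cheaper, though the neighbouring carbon with the amide nitrogen buttressed that group against splaying. Bending at C9 and C2, stretching of the central bond and some returning conjugation were allowed as relief, and the amide and fused bicyclic tail were set aside as too remote. These costs were summed to a moderate barrier.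

B: And the calculation?

A: Counting starts at the starting minimum, in gas-phase electronic energy, where nothing else is named. The turn passes through a saddle point 15.2 kcal/mol above the start in electronic energy, and it costs a barrier of 16.3 kcal/mol in free energy at 298 K, low modes after Grimme. The path was traced from a single starting conformer.

B: How did the forecast do on height?

A: On the barrier in electronic energy the forecaster offered 13.0 kcal/mol, which is 2.2 kcal/mol too low.

B: What stands behind those energies?

A: The potential stands in for ωB97M-V with def2-TZVPD.

B: How does the geometry run along the path?

A: The twist about C9-C2 moves from about 65° at the start to 0° in the transition state and to about 65° at the end. The guess for the twist at the start, 68°, lay about 3° too wide. At the transition state the torsion C7-C9-C2-C10 comes to 180°.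

B: Which atoms meet on the way through?

A: At the saddle point C7 faces C6 and C1 faces C10. On the edge where C7 faces C6, the closest contact at the transition state is C5···H6 at 2.01 Å. Where C1 passes C10, the nearest approach is H1···Cl4 at 2.20 Å.

B: And the central bond?

A: C9-C2 moves from 1.49 Å at the start to 1.51 Å at the saddle and to 1.49 Å at the end. The angle C1-C9-C2 is 121° at all three points.

B: How do the two ends compare?

A: The end minus the start comes to 0.0 kcal/mol in electronic energy, and the two count as level. In free energy at 298 K, end minus start is 0.1 kcal/mol.

B: Did the path cover every way through?

A: A second flat form, C7 beside C10, was left out.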